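`[CH:7]#[N+:5][NH-:6].COC[C:9]#[CH:4]`

The methoxymethyl group sits on C9 of `COC[C:9]#[CH:4]`, and C4, the other end of its triple bond, carries one hydrogen. In `[CH:7]#[N+:5][NH-:6]`, C7 carries one hydrogen and is triply bonded to N5, which bears the positive formal charge; N6, bonded to N5, bears the negative formal charge and one hydrogen.

What do the two molecules give on the product side? They give `COC[c:9]1[cH:7][n:5][nH:6][cH:4]1`.

As drawn, from left to right, this step is a 1,3-dipolar cycloaddition of a nitrile imine to an alkyne.

Which bonds are new? Two bonds form: C7-C9 and N6-C4. The product holds a five-membered ring that runs C9, C7, N5, N6, C4, with the methoxymethyl group on C9 and a hydrogen on each of C7, N6 and C4.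

What becomes of the two triple bonds? C7-N5 and C9-C4 are triple bonds on the reactant side and bonds of the ring on the product side, and their order goes down. The product carries no formal charge on N5 or N6.

One set of geometries, optimised at B3LYP-D3(BJ)/def2-SVP, serves both levels; each reaction energy is taken between the separate, relaxed molecules of the two sides; the energies are electronic, in the gas phase.

The reaction energy of this step is -108.2 kcal/mol at M06-2X/def2-TZVP, -111.3 kcal/mol at ωB97M-V/def2-TZVP: the reaction energy shifts by -3.1 kcal/mol.

In this class, with 384 steps counted, the median shift is -4.0 kcal/mol and eight of ten fall between -5.1 kcal/mol and -3.1 kcal/mol; this step, one of those counted, lies at the upper end of that span.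

As to a further step of the class, take 4.0 kcal/mol off the value at M06-2X/def2-TZVP, and the result estimates its reaction energy at ωB97M-V/def2-TZVP, with a margin of 1.1 kcal/mol, that span's farthest reach from its median; it is the shift's spread that the margin measures: how near either level comes to the true value is another matter.

Worked on this step, -108.2 kcal/mol less 4.0 kcal/mol makes -112.2 kcal/mol; the value computed at ωB97M-V/def2-TZVP is -111.3 kcal/mol; 0.9 kcal/mol apart, inside the margin.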